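`O=[C:2]=[C:8](Cl)Cl.FC(F)(F)[C:5]#[C:3]C1OCCO1`

Two bonds must form, C8-C3 and C2-C5, in `O=[C:2]=[C:8](Cl)Cl.FC(F)(F)[C:5]#[C:3]C1OCCO1>>O=[C:2]1[C:8](Cl)(Cl)[C:3](C2OCCO2)=[C:5]1C(F)(F)F`. I read the left side. C8 carries the two chlorines and is double-bonded to C2, which also bears the oxygen. C5 carries the trifluoromethyl group, C3 carries the dioxolane ring, and C5-C3 is a triple bond. Now the right side. No bond breaks as drawn. C8-C2 drops to a single bond. C5-C3 goes from triple to double. The product holds a new four-membered ring. The step drawn here, read from left to right, is a [2+2] cycloaddition of a ketene with an alkyne to a cyclobutenone.

How high is the barrier of this step? In which kind of energy do I quote it? From which zero do I count? I take these one at a time.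

I fix my convention now: energies are given in electronic energy at ωB97M-V/def2-TZVP//B3LYP-D3(BJ)/def2-SVP in the gas phase and a barrier is counted from the separated molecules, unless something else is named. I begin with the bare electronic surface. The saddle point stands at a barrier that comes to 17.3 kcal/mol in electronic energy above the separated molecules at ωB97M-V/def2-TZVP//B3LYP-D3(BJ)/def2-SVP in the gas phase. That is my home number. From here on the saddle point stays put, and I change only what I call energy.

Vibrations come next. I write down a barrier that comes to 17.6 kcal/mol in electronic energy with zero-point energy above the separated molecules at ωB97M-V/def2-TZVP//B3LYP-D3(BJ)/def2-SVP in the gas phase. Thermal terms are the next item on my list. Here I have a barrier that comes to 17.3 kcal/mol in enthalpy above the separated molecules at ωB97M-V/def2-TZVP//B3LYP-D3(BJ)/def2-SVP in the gas phase. Now I turn to the quantity that enters a rate constant. The free energy of activation is the gap in Gibbs free energy between the saddle point and its starting point. The calculation arrives at a barrier that comes to 31.0 kcal/mol in free energy (harmonic, 1 atm) above the separated molecules at ωB97M-V/def2-TZVP//B3LYP-D3(BJ)/def2-SVP in the gas phase. The low modes are my next choice. Their treatment gives a barrier that comes to 31.8 kcal/mol in free energy (low modes after Grimme, 1 atm) above the separated molecules at ωB97M-V/def2-TZVP//B3LYP-D3(BJ)/def2-SVP in the gas phase. One choice remains, the standard state. I switch it from a pressure to a concentration. In the harmonic case I note a barrier that comes to 29.1 kcal/mol in free energy (harmonic, 1 M) above the separated molecules at ωB97M-V/def2-TZVP//B3LYP-D3(BJ)/def2-SVP in the gas phase. With the low modes treated the other way, I note a barrier that comes to 29.9 kcal/mol in free energy (low modes after Grimme, 1 M) above the separated molecules at ωB97M-V/def2-TZVP//B3LYP-D3(BJ)/def2-SVP in the gas phase.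

Now the zero itself. Every barrier so far starts from the separated molecules. The two partners also form a complex, and I can start there instead. What does the count become? Starting from that minimum, the step has a barrier that comes to 22.4 kcal/mol in electronic energy above the complex of the two partners at ωB97M-V/def2-TZVP//B3LYP-D3(BJ)/def2-SVP in the gas phase. Its free-energy partner is a barrier that comes to 23.8 kcal/mol in free energy (harmonic, 1 M) above the complex of the two partners at ωB97M-V/def2-TZVP//B3LYP-D3(BJ)/def2-SVP in the gas phase. As for the distance between the two zeros, counted from the complex of the two partners the barrier in electronic energy at B3LYP-D3(BJ)/def2-SVP in the gas phase is 8.5 kcal/mol higher than counted from the separated molecules. One caution: in a basis of this size each partner borrows the other's basis functions once the two are close, which lowers the complex and the transition state by a few kcal/mol against the separated molecules (basis-set superposition).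

Where does the step lead? I note a reaction energy of -53.1 kcal/mol in electronic energy between the minima at the two ends of the path at B3LYP-D3(BJ)/def2-SVP in the gas phase. I end on a reaction energy of -53.2 kcal/mol in electronic energy between the minima at the two ends of the path at ωB97M-V/def2-TZVP//B3LYP-D3(BJ)/def2-SVP in the gas phase.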